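Start with what sits on the reacting atoms in `CC(=O)/[CH:2]=[CH:3]/[CH:1]=[CH2:6].c1coc(C[CH:9]=[O:4])c1>>CC(=O)[C@H:2]1[CH:3]=[CH:1][CH2:6][O:4][C@H:9]1Cc1ccco1`. An acetyl group sits on C2, at one end of the diene, and C6 at the other end is a plain methylene end. C3 and C1 between them carry only hydrogen. In the aldehyde, C9 carries a methylene group that links it to the furan ring, and O4 is bonded to C9 alone.

The step drawn here, read from left to right, is a hetero-Diels-Alder reaction of a diene with a heterodienophile.

The new bonds C2-C9 and C6-O4 close a ring of six atoms in the product. C3-C1 rises to a double bond, while C2-C3, C1-C6 and C9-O4 each drop to a single bond.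

The forecaster reasoned that the acetyl group would draw density out of the diene and that C9 would be poor in electrons as well. It expected neither partner to be a strong donor and expected little gain from charge transfer. The forecaster judged the carbonyl pi bond hard to engage with no Lewis acid on O4. All this should put the barrier above that of an ordinary carbon-only cycloaddition. The forecaster reasoned that swapping two pi bonds for two sigma bonds would release energy, but that the strong carbonyl pi bond would keep the release below the all-carbon case. It expected a further cost from lost conjugation between the acetyl group and the former diene.

Now for the calculation. Its transition state has the reacting atoms in a ring of six, endo. For everything that follows, unless the sentence names something else, read every energy as electronic energy at ωB97M-V/def2-TZVP on geometries from B3LYP-D3(BJ)/def2-SVP in the gas phase and every barrier as measured from the separated molecules. The climb to this saddle point comes to a barrier of 22.7 kcal/mol at ωB97M-V/def2-TZVP//B3LYP-D3(BJ)/def2-SVP in the gas phase, in electronic energy, above the separated molecules.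

The blind forecast of 31.0 kcal/mol for the barrier in electronic energy above the separated molecules at ωB97M-V/def2-TZVP//B3LYP-D3(BJ)/def2-SVP in the gas phase lies 8.3 kcal/mol over the calculated value.

Zero-point motion brings us to a barrier of 25.0 kcal/mol at ωB97M-V/def2-TZVP//B3LYP-D3(BJ)/def2-SVP in the gas phase, in electronic energy with zero-point energy, above the separated molecules. Enthalpy comes next, with a barrier of 23.9 kcal/mol at ωB97M-V/def2-TZVP//B3LYP-D3(BJ)/def2-SVP in the gas phase, in enthalpy, above the separated molecules.

The quantity of activation that goes into a rate is the work needed to reach the saddle point at a given temperature and pressure, with all the motions of the molecules counted in.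

The plain treatment gives a barrier of 39.7 kcal/mol at ωB97M-V/def2-TZVP//B3LYP-D3(BJ)/def2-SVP in the gas phase, in free energy (harmonic, 1 atm), above the separated molecules. Handling the low modes differently gives a barrier of 40.1 kcal/mol at ωB97M-V/def2-TZVP//B3LYP-D3(BJ)/def2-SVP in the gas phase, in free energy (low modes after Grimme, 1 atm), above the separated molecules. Changing the standard state alone gives a barrier of 37.8 kcal/mol at ωB97M-V/def2-TZVP//B3LYP-D3(BJ)/def2-SVP in the gas phase, in free energy (harmonic, 1 M), above the separated molecules. With both changes made, the figure is a barrier of 38.2 kcal/mol at ωB97M-V/def2-TZVP//B3LYP-D3(BJ)/def2-SVP in the gas phase, in free energy (low modes after Grimme, 1 M), above the separated molecules.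

Where the count begins is the next question. The calculation finds a barrier of 27.7 kcal/mol at ωB97M-V/def2-TZVP//B3LYP-D3(BJ)/def2-SVP in the gas phase, in electronic energy, above the complex of the two partners. The free-energy count from the complex comes to a barrier of 31.5 kcal/mol at ωB97M-V/def2-TZVP//B3LYP-D3(BJ)/def2-SVP in the gas phase, in free energy (low modes after Grimme, 1 M), above the complex of the two partners.

That leaves where the step leads. The path ends with a reaction energy of -18.2 kcal/mol at ωB97M-V/def2-TZVP//B3LYP-D3(BJ)/def2-SVP in the gas phase, in electronic energy, between the minima at the two ends of the path. The geometry method shows a reaction energy of -14.2 kcal/mol at B3LYP-D3(BJ)/def2-SVP in the gas phase, in electronic energy, between the minima at the two ends of the path. The full step has a reaction energy of -26.0 kcal/mol at ωB97M-V/def2-TZVP//B3LYP-D3(BJ)/def2-SVP in the gas phase, in electronic energy, between the separate, relaxed molecules of the two sides.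

The blind forecast of -14.0 kcal/mol for the reaction energy in electronic energy between the separate, relaxed molecules of the two sides at ωB97M-V/def2-TZVP//B3LYP-D3(BJ)/def2-SVP in the gas phase lies 12.0 kcal/mol over the calculated value.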